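`N[C:6](=[C:4](N)[NH:8]O)[NH2:7]`

At the saddle point the reacting atoms form a ring of six: H8, N8, C4, C6, N7 and H7. The reactant `N[C:6](=[C:4](N)[NH:8]O)[NH2:7]` carries H8 on N8, the nitrogen that also bears the hydroxyl group, and H7 on N7, an amino nitrogen on C6. C4 and C6 are joined by the double bond of the drawn structure, and each of them carries a further amino group that takes no part in the change. Two bonds break in this step, N8-H8 and N7-H7, and one bond forms, H8-H7, which releases `[H][H]`. Along the heavy-atom chain the drawn structures show N8-C4 rises to a double bond, C4-C6 drops to a single bond, and C6-N7 rises to a double bond. What remains is `[H]/[N:7]=[C:6](N)/[C:4](N)=[N:8]/O`.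

The saddle point and the minima on both sides of it were optimised at B3LYP-D3(BJ)/def2-SVP; every other level enters as a single point on those structures. On the convention for what comes next: unless something else is named, an energy here is an electronic energy at B3LYP-D3(BJ)/def2-SVP in the gas phase, and a barrier is counted from the minimum at the reactant end of the path.

How does the barrier of this elimination differ when the energy is evaluated at another level? What does leaving out the dispersion term do, and what do the two levels with the other basis set do? The case shows only these levels at this one saddle point, and the shifts are taken in that order. For the level that shares the basis set of the geometry, set against B3LYP-D3(BJ)/def2-SVP, B3LYP/def2-SVP//B3LYP-D3(BJ)/def2-SVP moves the barrier, counted from the minimum at the reactant end of the path, by 0.9 kcal/mol, which counts as about the same, both in electronic energy in the gas phase. Next in the series, set against B3LYP-D3(BJ)/def2-SVP, M06-2X/def2-TZVP//B3LYP-D3(BJ)/def2-SVP raises the barrier, counted from the minimum at the reactant end of the path, by 9.0 kcal/mol, both in electronic energy in the gas phase. For the remaining level, set against B3LYP-D3(BJ)/def2-SVP, ωB97M-V/def2-TZVP//B3LYP-D3(BJ)/def2-SVP raises the barrier, counted from the minimum at the reactant end of the path, by 9.1 kcal/mol, both in electronic energy in the gas phase.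

How high, then, is the barrier itself in each case? In the calculation, keeping the structures of the saddle point and of the minima on both sides as B3LYP-D3(BJ)/def2-SVP gave them, the barrier in electronic energy above the minimum at the reactant end of the path in the gas phase is 53.0 kcal/mol at B3LYP-D3(BJ)/def2-SVP, 53.9 kcal/mol at B3LYP/def2-SVP, 62.0 kcal/mol at M06-2X/def2-TZVP and 62.1 kcal/mol at ωB97M-V/def2-TZVP.

Where does the product side lie relative to the reactant minimum? The geometry's own level has a reaction energy in electronic energy between the minima at the two ends of the path at B3LYP-D3(BJ)/def2-SVP in the gas phase that comes to 6.9 kcal/mol. The same step has a reaction energy in electronic energy between the minima at the two ends of the path at B3LYP/def2-SVP//B3LYP-D3(BJ)/def2-SVP in the gas phase that comes to 6.1 kcal/mol. The third evaluation yields a reaction energy in electronic energy between the minima at the two ends of the path at M06-2X/def2-TZVP//B3LYP-D3(BJ)/def2-SVP in the gas phase that comes to 9.7 kcal/mol. The series closes with a reaction energy in electronic energy between the minima at the two ends of the path at ωB97M-V/def2-TZVP//B3LYP-D3(BJ)/def2-SVP in the gas phase that comes to 9.5 kcal/mol.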